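Which groups sit on the reacting atoms? The drawing has to answer that, so here it is: `Clc1ccccc1[C:2]#[N+:5][O-:3].C[C:7]#[C:9]C=O>>C[c:7]1[c:2](-c2ccccc2Cl)[n:5][o:3][c:9]1C=O`. C2 carries the ortho-chlorophenyl group and is triple-bonded to N5, which bears a formal positive charge. N5 also holds O3, which bears a formal negative charge. On the other partner, C7 carries a methyl group and C9 carries the aldehyde group. Two bonds form, C2-C7 and O3-C9, so a five-membered ring closes.

The step drawn here, read from left to right, is a 1,3-dipolar cycloaddition of a nitrile oxide to an alkyne.

What could be guessed from the drawing alone? The forecaster reasoned that the aldehyde group would lower the frontier orbital of the alkyne. It thought that this should bring the barrier down. The forecaster judged that the ortho-chlorophenyl group would offset this benefit slightly. The forecaster reasoned that two new single bonds would replace two pi bonds. It expected the product ring to gain from conjugation with the aryl ring and the aldehyde. The step should then run strongly downhill.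

A barrier means nothing until its terms are fixed: the level is ωB97M-V/def2-TZVP//B3LYP-D3(BJ)/def2-SVP in the gas phase, the energies are given in electronic energy and a barrier is counted from the separated molecules, unless something else is named. How high is the saddle point on those terms? The calculation finds a 14.2 kcal/mol barrier above the separated molecules, in electronic energy at ωB97M-V/def2-TZVP//B3LYP-D3(BJ)/def2-SVP in the gas phase. The blind forecast of 12.0 kcal/mol for the barrier in electronic energy above the separated molecules at ωB97M-V/def2-TZVP//B3LYP-D3(BJ)/def2-SVP in the gas phase turned out 2.2 kcal/mol too low.

Does zero-point motion disturb that figure? The answer is a 15.1 kcal/mol barrier above the separated molecules, in electronic energy with zero-point energy at ωB97M-V/def2-TZVP//B3LYP-D3(BJ)/def2-SVP in the gas phase. What about enthalpy? Here we have a 14.6 kcal/mol barrier above the separated molecules, in enthalpy at ωB97M-V/def2-TZVP//B3LYP-D3(BJ)/def2-SVP in the gas phase. And free energy, the quantity a sceptic asks for next? The harmonic count yields a 28.7 kcal/mol barrier above the separated molecules, in free energy (harmonic, 1 atm) at ωB97M-V/def2-TZVP//B3LYP-D3(BJ)/def2-SVP in the gas phase.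

Can the soft vibrations be trusted in that count? The treatment of low modes after Grimme gives each vibration an entropy between that of a harmonic oscillator and that of a free rotor, closer to the rotor the softer the vibration, while zero-point energy and enthalpy stay harmonic. That treatment brings a 29.1 kcal/mol barrier above the separated molecules, in free energy (low modes after Grimme, 1 atm) at ωB97M-V/def2-TZVP//B3LYP-D3(BJ)/def2-SVP in the gas phase. Does the standard state matter? With the harmonic count we find a 26.8 kcal/mol barrier above the separated molecules, in free energy (harmonic, 1 M) at ωB97M-V/def2-TZVP//B3LYP-D3(BJ)/def2-SVP in the gas phase. With the soft vibrations treated as just described, we find a 27.2 kcal/mol barrier above the separated molecules, in free energy (low modes after Grimme, 1 M) at ωB97M-V/def2-TZVP//B3LYP-D3(BJ)/def2-SVP in the gas phase.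

Are the separated molecules the proper zero at all? The two partners also form a complex, and the count can begin there. From that complex the calculation has a 20.6 kcal/mol barrier above the complex of the two partners, in electronic energy at ωB97M-V/def2-TZVP//B3LYP-D3(BJ)/def2-SVP in the gas phase. The free-energy counterpart is a 22.0 kcal/mol barrier above the complex of the two partners, in free energy (low modes after Grimme, 1 M) at ωB97M-V/def2-TZVP//B3LYP-D3(BJ)/def2-SVP in the gas phase. How far apart do the two zeros lie at the geometry level? Counted from the complex of the two partners the barrier in electronic energy at B3LYP-D3(BJ)/def2-SVP in the gas phase is 9.5 kcal/mol higher than counted from the separated molecules. One caution: in a basis of this size each partner borrows the other's basis functions once the two are close, which lowers the complex and the transition state by a few kcal/mol against the separated molecules (basis-set superposition).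

Where does the step lead?

The step shows a -77.1 kcal/mol reaction energy between the minima at the two ends of the path, in electronic energy at ωB97M-V/def2-TZVP//B3LYP-D3(BJ)/def2-SVP in the gas phase.

The step also carries a -70.6 kcal/mol reaction energy between the minima at the two ends of the path, in electronic energy at B3LYP-D3(BJ)/def2-SVP in the gas phase.

The calculation adds a -83.5 kcal/mol reaction energy between the separate, relaxed molecules of the two sides, in electronic energy at ωB97M-V/def2-TZVP//B3LYP-D3(BJ)/def2-SVP in the gas phase.

The blind forecast of -70.0 kcal/mol for the reaction energy in electronic energy between the separate, relaxed molecules of the two sides at ωB97M-V/def2-TZVP//B3LYP-D3(BJ)/def2-SVP in the gas phase turned out 13.5 kcal/mol too high.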